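`CC[C:3](=[O:6])/[C:2](OC(C)=O)=[C:9](/C)[O:1][C:4](C)=O`

Acetyl on O1, acetoxy on C2, ethyl on the ketone carbon C3 and methyl on C9: these are the groups that stand on or next to the reacting atoms in the reaction as drawn, `CC[C:3](=[O:6])/[C:2](OC(C)=O)=[C:9](/C)[O:1][C:4](C)=O>>CC/[C:3]([O:6][C:4](C)=O)=[C:2](\OC(C)=O)[C:9](C)=[O:1]`. The step drawn here, read from left to right, is a 1,5-shift of an acyl group between the two oxygens of an enol ester of a 1,3-dicarbonyl compound.

The reactant, `CC[C:3](=[O:6])/[C:2](OC(C)=O)=[C:9](/C)[O:1][C:4](C)=O`, is built on a chain of three carbons, C3, C2 and C9, with a ketone at one end and an enol ester at the other. C3 carries the ethyl group and is doubly bonded to O6. C2, the middle carbon, bears an acetoxy group through an unlabelled oxygen and is doubly bonded to C9. C9 carries a methyl group and O1, and O1 is the ester oxygen that holds the acetyl carbon C4. C4 bears its own methyl group and its own carbonyl oxygen. The acetoxy group on C2 stands beside the reacting atoms and is the same on both sides of the reaction.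

Between the two sides one bond forms and one breaks: O6-C4 is the new bond, and O1-C4 is lost. Four further bonds stay in place and change order as drawn: C3-C2 rises to a double bond, C9-O1 rises to a double bond, O6-C3 drops to a single bond and C2-C9 drops to a single bond. In the product, `CC/[C:3]([O:6][C:4](C)=O)=[C:2](\OC(C)=O)[C:9](C)=[O:1]`, the acetyl group stands on O6, C3 bears the ethyl group and that new ester oxygen, and C9 is a ketone carbon with O1 as its carbonyl oxygen.

Barriers from the reactant at its lowest located minimum, in electronic energy, in the gas phase, on geometries optimised at B3LYP-D3(BJ)/def2-SVP. Between B3LYP-D3(BJ)/def2-SVP and B3LYP-D3(BJ)/def2-TZVP this step's barrier moves by -0.2 kcal/mol: from 13.6 kcal/mol to 13.4 kcal/mol. Of its class 160 steps are computed alike: for them that move has a median of -0.1 kcal/mol, and eight of ten lie between -0.5 kcal/mol and +0.7 kcal/mol: this step lies inside that span. A small median move, -0.1 kcal/mol: on a next step of this class computed alike allow for 0.8 kcal/mol around the barrier at B3LYP-D3(BJ)/def2-SVP with the median added: so near the sum came to the barrier at B3LYP-D3(BJ)/def2-TZVP in eight of ten or more of these steps. For this step the sum is 13.5 kcal/mol and the barrier at B3LYP-D3(BJ)/def2-TZVP 13.4 kcal/mol: 0.1 kcal/mol apart, within the allowance.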